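How high is the barrier of this step, and what does each level of theory make of it on a single set of optimised structures?

In `FC(F)(F)[C:8]([CH:1]=[CH2:4])=[CH2:2]` the trifluoromethyl group stands on C8, next to the methylene end C2 and to C1, and C1 carries the methylene end C4. In `O=[N+]([O-])[C:9]1=[CH:5]CCC1` the nitro group stands on C9, and C9 is double-bonded to C5; both carbons belong to a five-membered ring, and C5 carries one hydrogen. Written as one step, the two molecules give `FC(F)(F)[C:8]([CH:1]=[CH2:4])=[CH2:2].O=[N+]([O-])[C:9]1=[CH:5]CCC1>>O=[N+]([O-])[C@:9]12CCC[C@H:5]1[CH2:4][CH:1]=[C:8](C(F)(F)F)[CH2:2]2`. Two bonds form, C4-C5 and C2-C9. C4-C1, C8-C2 and C5-C9 each drop to a single bond, and C1-C8 rises to a double bond. The product is a six-membered ring fused to the five-membered one, with the nitro group on the shared carbon C9 and the trifluoromethyl group on C8.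

As drawn, from left to right, this step is a Diels-Alder reaction. The ring that holds the reacting double bond sits under the diene's two inner atoms, and the group on that ring's reacting carbon points away from them. At the saddle point the reacting atoms form a ring of six atoms. The saddle point and the minima on both sides were optimised at B3LYP-D3(BJ)/def2-SVP; every other level here is a single point on those structures.

What does going to each other level do to the barrier? How high is the barrier at each level? What reaction energy does each level give? As a convention, unless something else is named, an energy here is an electronic energy at B3LYP-D3(BJ)/def2-SVP in the gas phase and a barrier is counted from the separated molecules.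

Taking the levels one functional after another, the dispersion term stands at the start: at B3LYP-D3(BJ)/def2-SVP, in electronic energy, the D3(BJ) dispersion term lowers the barrier, counted from the separated molecules, by 12.5 kcal/mol. Next comes a change of functional and basis set: in electronic energy in the gas phase, the change from B3LYP-D3(BJ)/def2-SVP to M06-2X/6-31G(d)//B3LYP-D3(BJ)/def2-SVP raises the barrier, counted from the separated molecules, by 2.7 kcal/mol. With a further basis set, in electronic energy in the gas phase, the change from B3LYP-D3(BJ)/def2-SVP to M06-2X/6-311+G(d,p)//B3LYP-D3(BJ)/def2-SVP raises the barrier, counted from the separated molecules, by 4.8 kcal/mol. For the remaining level, in electronic energy in the gas phase, the change from B3LYP-D3(BJ)/def2-SVP to ωB97X-D/def2-TZVP//B3LYP-D3(BJ)/def2-SVP raises the barrier, counted from the separated molecules, by 9.0 kcal/mol.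

Now the barriers, in that order. The starting point is the geometry's own level, where the step has a 7.0 kcal/mol barrier above the separated molecules, in electronic energy at B3LYP-D3(BJ)/def2-SVP in the gas phase. Next in line, the step carries a 19.5 kcal/mol barrier above the separated molecules, in electronic energy at B3LYP/def2-SVP//B3LYP-D3(BJ)/def2-SVP in the gas phase. After that comes a 9.7 kcal/mol barrier above the separated molecules, in electronic energy at M06-2X/6-31G(d)//B3LYP-D3(BJ)/def2-SVP in the gas phase. The second basis set gives an 11.8 kcal/mol barrier above the separated molecules, in electronic energy at M06-2X/6-311+G(d,p)//B3LYP-D3(BJ)/def2-SVP in the gas phase. The last level closes the series with a 16.0 kcal/mol barrier above the separated molecules, in electronic energy at ωB97X-D/def2-TZVP//B3LYP-D3(BJ)/def2-SVP in the gas phase.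

Now the reaction energies, in the same order of levels. Between the two sides, the geometry's own level places a -50.6 kcal/mol reaction energy between the separate, relaxed molecules of the two sides, in electronic energy at B3LYP-D3(BJ)/def2-SVP in the gas phase. Next in line stands a -39.9 kcal/mol reaction energy between the separate, relaxed molecules of the two sides, in electronic energy at B3LYP/def2-SVP//B3LYP-D3(BJ)/def2-SVP in the gas phase. The following two entries are a -54.8 kcal/mol reaction energy between the separate, relaxed molecules of the two sides, in electronic energy at M06-2X/6-31G(d)//B3LYP-D3(BJ)/def2-SVP in the gas phase and a -51.1 kcal/mol reaction energy between the separate, relaxed molecules of the two sides, in electronic energy at M06-2X/6-311+G(d,p)//B3LYP-D3(BJ)/def2-SVP in the gas phase. The last level gives a -49.3 kcal/mol reaction energy between the separate, relaxed molecules of the two sides, in electronic energy at ωB97X-D/def2-TZVP//B3LYP-D3(BJ)/def2-SVP in the gas phase.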